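What could the forecaster see? Two structures, the bonds that change, the level and the medium. What could it not see? Any number from the calculation. I take the drawing to begin with: `N#CC[N:5]=[N+:8]=[N-:3].COC(=O)c1ccc([C:2]#[CH:9])cc1>>COC(=O)c1ccc(-[c:2]2[n:3][n:8][n:5](CC#N)[cH:9]2)cc1`.

The step drawn here, read from left to right, is a 1,3-dipolar cycloaddition of an azide to an alkyne.

Partner A is `N#CC[N:5]=[N+:8]=[N-:3]`, which bears N3, N5 and N8, and partner B is `[CH:9]#[C:2]c1ccc(C(=O)OC)cc1`, which bears C2 and C9.

I read the atoms one by one. N5 bears the cyanomethyl group. N8 is the central nitrogen, with a formal plus charge as drawn. N3 is the terminal nitrogen, with a formal minus charge. C9 carries the alkyne hydrogen. C2 carries the benzene ring, and the ester group stands para on that ring. Two bonds must form: N5-C9 and N3-C2. The product holds a five-membered ring.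

Now I follow the forecaster. The forecaster reasoned that the alkyne would have to bend and the azide would have to distort. It thought the groups on both partners would add hardly any driving force. From that it guessed a barrier above the weakly bound complex. The forecaster argued that the cyano group would leave N3 electrophilic. It expected the ester-bearing ring to leave C9 the nucleophilic end of the alkyne. It reasoned that N3 would want C9 and that the pairing with C2 would be a mismatch. The forecaster concluded that polarization would strongly favour neither new bond. It expected N3-C2 to be a little longer than N5-C9 because it pictured the ring encumbering C2 and judged N5 the more nucleophilic end of the azide. It guessed a separate length for each bond. The forecaster expected a strongly exothermic step, so it concluded that the transition state would be early.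

I turn to the calculation. Here the level is ωB97M-V/def2-TZVP//B3LYP-D3(BJ)/def2-SVP in the gas phase, energies are told in electronic energy and a barrier is measured from the complex of the two partners, save where something else is named.

Does the surrounding medium matter? I check that straight away. At B3LYP-D3(BJ)/def2-SVP, in electronic energy, a conductor-like polarizable continuum model of acetonitrile in place of the gas phase raises the barrier, counted from the separated molecules, by 1.2 kcal/mol. At B3LYP-D3(BJ)/def2-SVP, in electronic energy, the SMD (solvation model based on density) continuum model of acetonitrile in place of the gas phase moves the barrier, counted from the separated molecules, by 0.0 kcal/mol: the two values count as about the same. At B3LYP-D3(BJ)/def2-SVP, in electronic energy, the SMD (solvation model based on density) continuum model of toluene in place of the gas phase moves the barrier, counted from the separated molecules, by 0.5 kcal/mol: the two values count as about the same.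

I settle the main climb next. On the geometries optimised at B3LYP-D3(BJ)/def2-SVP, the saddle point's and those of the minima on both sides, the barrier in electronic energy above the complex of the two partners in the gas phase comes to 20.1 kcal/mol at B3LYP-D3(BJ)/def2-SVP, 19.0 kcal/mol at B3LYP-D3(BJ)/6-31G(d), 22.0 kcal/mol at B3LYP-D3(BJ)/def2-TZVP, 23.4 kcal/mol at ωB97X-D/def2-SVP and 23.9 kcal/mol at ωB97M-V/def2-TZVP. The blind forecast of 25.5 kcal/mol for the barrier in electronic energy above the complex of the two partners at ωB97M-V/def2-TZVP//B3LYP-D3(BJ)/def2-SVP in the gas phase lies 1.6 kcal/mol over the calculated value and counts as a hit.

I want the whole step, end to end. The calculation has a -70.0 kcal/mol reaction energy in electronic energy between the minima at the two ends of the path at ωB97M-V/def2-TZVP//B3LYP-D3(BJ)/def2-SVP in the gas phase.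

Next comes the price each molecule pays for reaching the shape of the saddle point. The electronic distortion energy of partner B at B3LYP-D3(BJ)/def2-SVP in the gas phase, 8.6 kcal/mol, is smaller than that of partner A, 17.4 kcal/mol. The other side of the ledger is an electronic interaction energy of -11.8 kcal/mol between the two distorted partners at the transition state at B3LYP-D3(BJ)/def2-SVP in the gas phase.

I go to the saddle point itself. It has a single imaginary frequency of 406i cm-1. I take the forming bonds one at a time. The optimised structure has N5-C9 at 2.15 Å at the transition state. The forecast of 2.15 Å for N5-C9 is exactly the calculated value and counts as a hit. The same structure has N3-C2 at 2.26 Å. The forecast of 2.25 Å for N3-C2 is 0.01 Å shorter than the calculated value and counts as a hit. I put the pair side by side: N3-C2 at the transition state, 2.26 Å, is longer than N5-C9, 2.15 Å. For scale I note N5-C9 at 1.36 Å at the product end of the path and N3-C2 at 1.37 Å.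

Lengths are one measure. I want a second one. Charges are IAO charges and bond orders are Wiberg bond orders in the IAO basis, at B3LYP-D3(BJ)/def2-SVP. The saddle point carries N5-C9 with a bond order of 0.29 at the transition state and N3-C2 with a bond order of 0.26. Inside the partners I read N8-N3 with a bond order of 2.17 and C9-C2 with a bond order of 2.49.

What about charge? I set N5 with a charge of -0.29 e at the reactant end of the path beside N5 with a charge of -0.20 e at the transition state. I do the same at the alkyne end and set C9 with a charge of -0.22 e at the reactant end of the path beside C9 with a charge of -0.18 e at the transition state. Per molecule I find a net charge of 0.00 e on partner A at the transition state and a net charge of 0.00 e on partner B at the transition state.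

The imaginary mode is worth one look. Of the stretching of the two forming bonds in the imaginary mode, N5-C9 makes up 44%.

One question remains: where on the path does the saddle point stand? N5-C9 has covered 23% of the way to its product bond order at the transition state. N3-C2 has covered 20% of the way to its product bond order. On average the two forming bonds stand at 21% of their change in bond order. At the transition state, N5-C9 and N3-C2 are about equally far along. The path runs in one stage. The blind forecast that the transition state would be early holds: the transition state is early.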